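What sits at the reacting atoms of the two molecules? In `CC[C:6]#[N+:3][CH2-:9]`, C6 is the carbon of the nitrile part and bears an ethyl group. N3, next to it, carries the formal positive charge, and C9 beyond it is a methylene end with the formal negative charge. In `C[C:2]#[C:5]c1cc(F)cc(F)c1`, each alkyne carbon carries one group: C2 a methyl group and C5 a difluorophenyl group, whose two fluorines stand meta to the ring carbon bonded to C5.

What do these two molecules become? The drawn product is `CC[C:6]1=[N:3][CH2:9][C:2](C)=[C:5]1c1cc(F)cc(F)c1`. The step drawn here, read from left to right, is a 1,3-dipolar cycloaddition of a nitrile ylide to an alkyne.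

Which bonds change, and between which atoms? Two bonds form. C6-C5 joins the ethyl-bearing end of the ylide to the aryl-bearing alkyne carbon. C9-C2 joins the methylene end to the methyl-bearing alkyne carbon. C5-C2, a triple bond in the alkyne, stands as a double bond in the product, and so does C6-N3, a triple bond in the ylide.

What is new in the product? It holds a five-membered ring of one nitrogen and four carbons, with one carbon-nitrogen double bond and one carbon-carbon double bond. The formal charges of the ylide are gone: N3 is a neutral ring nitrogen, and C9 is a ring methylene group bonded to C2. C5 now bears three neighbours, its aryl group, C2 and C6, and C2 likewise bears three, its methyl group, C5 and C9.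

Barriers from the complex of the two partners, in electronic energy, in the gas phase, on geometries optimised at B3LYP-D3(BJ)/def2-SVP.

From B3LYP-D3(BJ)/def2-SVP to B3LYP-D3(BJ)/def2-TZVP this step's barrier goes from 12.3 kcal/mol to 12.2 kcal/mol: by -0.1 kcal/mol. The moves of 61 steps computed alike in its class have the median +0.4 kcal/mol; eight of ten of those steps lie between -0.1 kcal/mol and +0.6 kcal/mol: this step lies at the lower edge of that span. At +0.4 kcal/mol the class's median move adds little, so the allowance matters most; the B3LYP-D3(BJ)/def2-TZVP barrier of a next step computed alike is estimated from its B3LYP-D3(BJ)/def2-SVP barrier by adding the class's median, and 0.5 kcal/mol is the allowance: in the class itself that held for eight of ten or more of the steps. If nothing is added, this step's barrier at B3LYP-D3(BJ)/def2-SVP is 0.1 kcal/mol off the one at B3LYP-D3(BJ)/def2-TZVP; the sum with the median, 12.7 kcal/mol, is 0.5 kcal/mol off, within the allowance; here the barrier at B3LYP-D3(BJ)/def2-SVP taken as it is lies nearer than the sum. This step belongs to the 61 steps counted.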